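Which bonds have to be made and broken when the two molecules of `FC(F)(F)[C:5]#[N+:1][S-:3].CO[C:6]1=[CH:4]CCCC1=O>>CO[C@:6]12C(=O)CCC[C@H:4]1[C:5](C(F)(F)F)=[N:1][S:3]2` join?

As drawn, from left to right, this step is a 1,3-dipolar cycloaddition of a nitrile sulfide to an alkene.

Two bonds have to be made: C5-C4 and S3-C6. Each one joins an end of the nitrile sulfide to an end of the alkene. No pair of atoms bonded on the left comes apart on the right; what goes is part of two multiple bonds. C5-N1 is a triple bond on the left and a double bond on the right, and C4-C6 drops to a single bond.

Now take the molecules one at a time. The nitrile sulfide is an open chain with C5 at one end and S3 at the other, and C5 carries a trifluoromethyl group. Its N1 bears a formal positive charge and its S3 a formal negative charge; on the product side both atoms are drawn neutral. The other molecule is a six-membered carbon ring that contains a ketone and a carbon-carbon double bond. At that double bond, C6 carries a methoxy group and stands beside the ketone carbon, while C4 carries one hydrogen.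

The product is a single molecule with two rings that share an edge: the six-membered carbon ring and a new five-membered ring that contains the sulfur and the nitrogen. The shared edge is C4-C6. Both C4 and C6 are stereocentres in the drawn product.

Throughout this class two molecules become one; each reaction energy is the difference between the separate, relaxed molecules of the two sides: what the product side has, less what the reactant side has; energies, geometries and harmonic frequencies alike come from B3LYP-D3(BJ)/def2-SVP, gas phase. For this step the calculation gives a reaction energy of -49.4 kcal/mol in electronic energy and of -46.4 kcal/mol with zero-point energy: its correction is +3.0 kcal/mol. Every vibration keeps some energy even at absolute zero, its zero-point energy; two molecules end as one, so free motion has turned into further vibrations, and the product side holds more zero-point energy. Whatever the class, over 22,029 computed steps in which two molecules become one, the largest with 28 non-hydrogen atoms, around a median of +4.5 kcal/mol, four in five of the corrections lie from +3.4 kcal/mol to +5.6 kcal/mol; for a step whose class is not counted, that gives: electronic reaction energy plus 4.5 kcal/mol, margin 1.1 kcal/mol. That margin comes from the classes counted, most of them cycloadditions, and holds less often outside them. Within the class, over 792 counted steps, the correction has its median at +3.8 kcal/mol; +3.3 kcal/mol to +4.6 kcal/mol holds four of five; this step lies under that range. For a further step of the class: add 3.8 kcal/mol to its electronic reaction energy to obtain the one with zero-point energy; margin 0.8 kcal/mol, as far as that range reaches from the median; the two margins come from how far the corrections scatter; the error of the level itself is in neither. For this step the coarser estimate is -44.9 kcal/mol, the computed value -46.4 kcal/mol: 1.5 kcal/mol away, outside the coarser rule's margin of 1.1 kcal/mol. By the class's rule the estimate is -49.4 kcal/mol plus 3.8 kcal/mol, or -45.6 kcal/mol: a gap of 0.8 kcal/mol to the computed -46.4 kcal/mol, inside that rule's margin of 0.8 kcal/mol; on this step the class's rule is the closer of the two; since the class's margin is the longer side of the class's range, a step beyond the end nearer the median can still lie inside that margin. This step's electronic reaction energy is better taken from ωB97M-V/def2-TZVP, which on the same geometries gives -57.7 kcal/mol.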